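Start at the reactant end of the path, before any bond has started to change. One molecule stands there, and the step as drawn is `CC(C)O[C:4]1=[C:3](C)[CH2:6][N:1]=[N:9][CH2:8]1>>CC(C)O[C:4]([C:3](C)=[CH2:6])=[CH2:8].[N:9]#[N:1]`. The step drawn here, read from left to right, is a retro-Diels-Alder loss of dinitrogen from a 3,6-dihydropyridazine to a diene.

What is that one molecule? Read round its ring from C4. C4 is double-bonded to C3, C3 is singly bonded to C6, C6 to N1, N1 is double-bonded to N9, N9 is singly bonded to C8, and C8 closes the ring onto C4. The ring has six atoms, four of them carbon and two nitrogen, and it holds two double bonds: one between carbons, one between nitrogens. On each side of the ring a single methylene carbon separates the two double bonds.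

What does the ring carry at the atoms that react? C4 bears an isopropoxy group, bound through its oxygen. C3 bears a methyl group. C6 and C8 are methylene carbons, each with two hydrogens and no other substituent. N1 and N9 carry nothing beyond their ring bonds. The ring is unsymmetrical as drawn: N9 is tied to C8, the neighbour of the oxygen-bearing C4, and N1 is tied to C6, the neighbour of the methyl-bearing C3.

Which bonds are lost? C8-N9 breaks and C6-N1 breaks. These two bonds are the whole link between the nitrogens and the carbons, so with them gone the ring is open and the two nitrogens are free of the carbon chain.

What becomes of the other bonds on the list? Each of them joins a pair of atoms already bonded in the ring. C8-C4 rises to a double bond. C3-C6 rises to a double bond. C4-C3 drops to a single bond. N1-N9 rises to a triple bond.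

What stands at the product end? The two nitrogens leave as `N#N`. The four ring carbons stay joined as an open chain, `CC(C)O[C:4]([C:3](C)=[CH2:6])=[CH2:8]`, which runs C8, C4, C3, C6: a diene with a double bond at each end and a single bond at C4-C3 between them. The isopropoxy group stays on C4 and the methyl group on C3, both on the inner carbons of the chain, and C8 and C6 are its two methylene ends.

At B3LYP-D3(BJ)/def2-SVP in the gas phase: electronic energies, counted from the minimum at the reactant end of the path; a bond's progress is the share made of its change in Wiberg bond order between the path's two ends. This step's barrier is 10.9 kcal/mol and its reaction energy -34.3 kcal/mol. The saddle point in numbers: C8-N9 1.85 Å (bond order 0.59) and C6-N1 1.77 Å (bond order 0.63).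

The 274 steps of its class, computed alike, have a median of 38% for how far the two breaking bonds have come at the saddle point, and eight of ten lie between 35% and 41%; here it is 36% on the mean: this step lies at the lower edge of that span, within a point of its end. Of these steps the half with a reaction energy of -31.5 kcal/mol or under has its saddle points at a median of 38%, the other half at 39%: within a point of each other: in this class the two halves do not part; this step is of the more downhill half. Beside two other classes computed alike, from the most downhill on, each with its median reaction energy and the median of how far the bonds have come at its saddle points: this step's own class, 274 steps: -31.5 kcal/mol, 38%; 37 steps of the kind a transfer of two hydrogens from formic acid to an imine, drawn as one step: -17.3 kcal/mol, 50%; 509 steps of the kind a Cope rearrangement: -2.0 kcal/mol, 49%. On a next step of this step's class allow for 3 points to either side of the class's median: eight of ten or more of its steps lie within that.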